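How high is the barrier of the step `C[Si](C)(C)C[C:3]1=[CH:6][CH2:5][O:4][S@:7](=O)[CH2:9]1>>C[Si](C)(C)C[C:3]([CH:6]=[CH2:5])=[CH2:9].O=[S:7]=[O:4]` at each of three levels of theory, and what does going from one level to another do to it?

The ring in which the bonds change holds six reacting atoms at the saddle point, running C3, C6, C5, O4, S7, C9 and back to C3, and the shape of this transition state is exo. The drawn reactant is a six-membered ring with a double bond between C3 and C6. C3 carries the trimethylsilylmethyl group, and S7 carries an oxygen outside the ring. Two bonds break, C9-S7 and C5-O4. C9-C3 and C6-C5 rise to double bonds, C3-C6 drops to a single bond, and O4-S7 rises to a double bond. The four carbons C9, C3, C6 and C5 end as the chain of the diene, with the trimethylsilylmethyl group still on C3, and S7 leaves with O4 as sulfur dioxide.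

The step drawn here, read from left to right, is a retro-hetero-Diels-Alder loss of sulfur dioxide from a sultine to a diene.

The saddle point and the minima on both sides were optimised at B3LYP-D3(BJ)/def2-SVP, the geometry's own level, and PBE0-D3(BJ)/def2-SVP and ωB97X-D/def2-TZVP enter as single points on those geometries. The structures leave two questions open. What does PBE0-D3(BJ)/def2-SVP do to the barrier of this saddle point? What does ωB97X-D/def2-TZVP do to it?

What follows is electronic energy at B3LYP-D3(BJ)/def2-SVP in the gas phase wherever nothing else is named, with each barrier counted from the reactant at its lowest located minimum.

Keeping the basis set and taking another functional, set against B3LYP-D3(BJ)/def2-SVP, PBE0-D3(BJ)/def2-SVP//B3LYP-D3(BJ)/def2-SVP raises the barrier, counted from the reactant at its lowest located minimum, by 5.4 kcal/mol, both in electronic energy in the gas phase. Taking another functional and another basis set as well, set against B3LYP-D3(BJ)/def2-SVP, ωB97X-D/def2-TZVP//B3LYP-D3(BJ)/def2-SVP raises the barrier, counted from the reactant at its lowest located minimum, by 2.6 kcal/mol, both in electronic energy in the gas phase.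

As for the heights themselves, on the geometries optimised at B3LYP-D3(BJ)/def2-SVP, the saddle point's and those of the minima on both sides, the barrier in electronic energy above the reactant at its lowest located minimum in the gas phase comes to 20.0 kcal/mol at B3LYP-D3(BJ)/def2-SVP, 25.4 kcal/mol at PBE0-D3(BJ)/def2-SVP and 22.7 kcal/mol at ωB97X-D/def2-TZVP.

The two sides of the step raise one further question: what energy separates the reactant from the diene and sulfur dioxide at each level? The geometry's own level comes with a reaction energy in electronic energy between the separate, relaxed molecules of the two sides at B3LYP-D3(BJ)/def2-SVP in the gas phase that comes to 19.5 kcal/mol. Next stands a reaction energy in electronic energy between the separate, relaxed molecules of the two sides at PBE0-D3(BJ)/def2-SVP//B3LYP-D3(BJ)/def2-SVP in the gas phase that comes to 26.8 kcal/mol. The last of the three is a reaction energy in electronic energy between the separate, relaxed molecules of the two sides at ωB97X-D/def2-TZVP//B3LYP-D3(BJ)/def2-SVP in the gas phase that comes to 8.7 kcal/mol.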